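`Fc1cc(F)cc([C:2]#[N+:10][N-:6][C:9]2=[C:7]([CH3:5])CCC2)c1`

A phenyl ring with two fluorines, both meta to the point of attachment, sits on the nitrile carbon C2, and a cyclopentene ring sits on the far nitrogen N6, joined through C9: `Fc1cc(F)cc([C:2]#[N+:10][N-:6][C:9]2=[C:7]([CH3:5])CCC2)c1>>Fc1cc(F)cc(/[CH:2]=[N:10]/[N:6]=[C:9]2/CCC[C:7]2=[CH2:5])c1`.

The step drawn here, read from left to right, is a [1,6] shift of hydrogen from a methyl group, cis to the dipole on the far carbon of the vinyl group, to the nitrile carbon of an N-vinyl nitrile imine, giving an azine. This shift is one of two rival steps of this nitrile imine, and this calculation does not show it to beat the other, ring closure to a 4H-pyrazole.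

The cyclopentene ring has five carbons as drawn. C9 and C7 are the pair joined by its double bond, and C7 carries the methyl carbon C5. C9 holds N6, which bears the formal negative charge, and N6 is bonded to N10, which bears the formal positive charge. N10 is triple-bonded to C2. C2 has no hydrogen in the nitrile imine; its only other partner is the aryl ring. C5 has three hydrogens, and H5 is the one that moves.

H5 passes from C5 to C2: the H5-C5 bond breaks and the H5-C2 bond forms. C5 is left with two hydrogens and becomes the methylene end of the azine. C5-C7 rises to a double bond, which stands outside the ring. C7-C9 drops to a single bond. C9-N6 rises to a double bond. N10-C2 is drawn triple on the left and double on the right. C2 now carries the former H5, the aryl ring and N10. The azine is drawn with no formal charges.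

The geometries are those optimised in the gas phase, and a solvent model enters by single-point energies on them; one level serves throughout, B3LYP-D3(BJ)/def2-SVP, and the energies are electronic; as its zero a barrier has the reactant at its lowest located minimum. The barrier of this step is 25.5 kcal/mol in the gas phase, 25.1 kcal/mol in a conductor-like polarizable continuum model of toluene: a change of -0.4 kcal/mol. Taking the 99 counted steps of the class together, this change of medium moves the barrier by -0.3 kcal/mol in the median; -0.5 kcal/mol to -0.1 kcal/mol covers eight of ten steps; this step is one of the counted; it lies within that span. Turning to a further step of this class, the barrier in the conductor-like model of toluene is estimated as the one in the gas phase less 0.3 kcal/mol; that estimate has a margin of 0.2 kcal/mol, the farthest that the span runs from its median; the margin takes up the spread of the shift: how near a continuum model comes to a real solvent is another matter; at 0.2 kcal/mol the margin is over half of the median's 0.3 kcal/mol: the rule says which way the barrier shifts rather than how far. With this step's own numbers the rule reads 25.5 kcal/mol less 0.3 kcal/mol, or 25.2 kcal/mol, while the conductor-like model of toluene gives 25.1 kcal/mol; the two lie 0.1 kcal/mol apart, inside the margin; the barrier in the gas phase, left as it is, lies 0.4 kcal/mol from the value computed in the conductor-like model of toluene.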